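What sits at the reacting atoms? The sulfide `C1CC[S:4]CC1` is a six-membered ring with one sulfur atom in it. That sulfur, S4, carries two methylene groups and no formal charge. Its partner is `C=CC[CH2:5][Br:2]`. There C5 is a methylene carbon that carries Br2 and one further methylene group, and that group leads on to a terminal double bond. The reaction as drawn is `C1CC[S:4]CC1.C=CC[CH2:5][Br:2]>>C=CC[CH2:5][S+:4]1CCCCC1.[Br-:2]`. S4-C5 forms and C5-Br2 breaks, and the right side holds a sulfonium cation and a bromide anion.

The step drawn here, read from left to right, is a bimolecular alkylation of a sulfide by an alkyl halide to a sulfonium salt.

What should such a step cost? The forecaster reasoned that sulfur is a soft nucleophile suited to displacing bromide. The forecaster judged C5 to be an open primary carbon. It pictured the double bond as a spectator. The forecaster argued that charge separation would be only partly compensated at the transition state. It expected the barrier to be set by that partial compensation. And where should the step end? The forecaster reasoned that the new carbon-sulfur bond and the solvation of both ions should roughly balance the cost of breaking the carbon-bromine bond and separating charge. It expected the separated ions to end below the separated reactants.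

Two claims now wait for numbers, and a barrier needs a named zero and a named level. What follows is electronic energy at ωB97M-V/def2-TZVP on geometries from B3LYP-D3(BJ)/ma-def2-SVP (with p functions on hydrogen) in a conductor-like polarizable continuum model of acetonitrile wherever nothing else is named, with each barrier counted from the separated molecules; the geometries were optimised in that medium too. The calculation gives an 18.2 kcal/mol barrier in electronic energy above the separated molecules at ωB97M-V/def2-TZVP//B3LYP-D3(BJ)/ma-def2-SVP (with p functions on hydrogen) in a conductor-like polarizable continuum model of acetonitrile. The blind forecast of 22.0 kcal/mol for the barrier in electronic energy above the separated molecules at ωB97M-V/def2-TZVP//B3LYP-D3(BJ)/ma-def2-SVP (with p functions on hydrogen) in a conductor-like polarizable continuum model of acetonitrile came out 3.8 kcal/mol too high.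

What happens to that figure once nuclear motion enters? The zero-point correction yields an 18.3 kcal/mol barrier in electronic energy with zero-point energy above the separated molecules at ωB97M-V/def2-TZVP//B3LYP-D3(BJ)/ma-def2-SVP (with p functions on hydrogen) in a conductor-like polarizable continuum model of acetonitrile. The enthalpy of activation is the difference in enthalpy between the saddle point and the separated molecules; it holds the zero-point and thermal energy and the pressure-volume term and leaves entropy out. For this step the calculation arrives at an 18.7 kcal/mol barrier in enthalpy above the separated molecules at ωB97M-V/def2-TZVP//B3LYP-D3(BJ)/ma-def2-SVP (with p functions on hydrogen) in a conductor-like polarizable continuum model of acetonitrile.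

Two further choices remain, and each needs its own number. The harmonic treatment brings a 29.1 kcal/mol barrier in free energy (harmonic, 1 atm) above the separated molecules at ωB97M-V/def2-TZVP//B3LYP-D3(BJ)/ma-def2-SVP (with p functions on hydrogen) in a conductor-like polarizable continuum model of acetonitrile. Grimme's treatment of the low modes brings a 30.8 kcal/mol barrier in free energy (low modes after Grimme, 1 atm) above the separated molecules at ωB97M-V/def2-TZVP//B3LYP-D3(BJ)/ma-def2-SVP (with p functions on hydrogen) in a conductor-like polarizable continuum model of acetonitrile. The molar standard state, with harmonic modes, has a 27.2 kcal/mol barrier in free energy (harmonic, 1 M) above the separated molecules at ωB97M-V/def2-TZVP//B3LYP-D3(BJ)/ma-def2-SVP (with p functions on hydrogen) in a conductor-like polarizable continuum model of acetonitrile. That standard state with Grimme's low modes has a 28.9 kcal/mol barrier in free energy (low modes after Grimme, 1 M) above the separated molecules at ωB97M-V/def2-TZVP//B3LYP-D3(BJ)/ma-def2-SVP (with p functions on hydrogen) in a conductor-like polarizable continuum model of acetonitrile.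

How much hangs on the functional while the geometries stay untouched? On the geometries optimised at B3LYP-D3(BJ)/ma-def2-SVP (with p functions on hydrogen), the saddle point's and those of the minima on both sides, the barrier in electronic energy above the separated molecules in a conductor-like polarizable continuum model of acetonitrile comes to 11.0 kcal/mol at B3LYP-D3(BJ)/ma-def2-SVP (with p functions on hydrogen), 18.7 kcal/mol at M06-2X/def2-TZVP, 15.1 kcal/mol at PBE0-D3(BJ)/def2-TZVP and 18.2 kcal/mol at ωB97M-V/def2-TZVP.

Where does the step lead once the saddle point is passed? The path has a -10.1 kcal/mol reaction energy in electronic energy between the minima at the two ends of the path at ωB97M-V/def2-TZVP//B3LYP-D3(BJ)/ma-def2-SVP (with p functions on hydrogen) in a conductor-like polarizable continuum model of acetonitrile. The geometry's own level has a -10.7 kcal/mol reaction energy in electronic energy between the minima at the two ends of the path at B3LYP-D3(BJ)/ma-def2-SVP (with p functions on hydrogen) in a conductor-like polarizable continuum model of acetonitrile. The two sides show a -7.7 kcal/mol reaction energy in electronic energy between the separate, relaxed molecules of the two sides at ωB97M-V/def2-TZVP//B3LYP-D3(BJ)/ma-def2-SVP (with p functions on hydrogen) in a conductor-like polarizable continuum model of acetonitrile. For the energy of the whole step, the blind forecast of -4.0 kcal/mol for the reaction energy in electronic energy between the separate, relaxed molecules of the two sides at ωB97M-V/def2-TZVP//B3LYP-D3(BJ)/ma-def2-SVP (with p functions on hydrogen) in a conductor-like polarizable continuum model of acetonitrile came out 3.7 kcal/mol too high.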